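In `C=[CH:1][C@H:3](N)[C:8](=O)[OH:9]>>N[CH:3]=[C:8]=O.C=[CH:1][OH:9]`, the reacting atom C3 bears an amino group and one hydrogen and stands between two carbons: C1, the inner carbon of a vinyl group, and C8, the carbon of a carboxylic acid group. This step is classed by the bonds that change in it: a carbon-oxygen bond forms, a carbon-carbon bond breaks, a carbon-oxygen bond breaks and a carbon-carbon single bond becomes a double bond; the other members are steps that start from one molecule, taken from two public data sets and computed anew, that share this pattern. For the class it counts which bonds change and which of them share an atom, nothing else in the molecule; no member has more than 10 non-hydrogen atoms.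

The reactant `C=[CH:1][C@H:3](N)[C:8](=O)[OH:9]` is an amino acid whose side chain is a vinyl group, and C3 is its one stereocentre as drawn. C1 bears one hydrogen and is double-bonded to a terminal methylene carbon that lies outside the reacting set. C8 bears a carbonyl oxygen as well as the hydroxyl oxygen O9, and O9 bears one hydrogen. The four reacting atoms are C1, C3, C8 and O9, and at the saddle point they form a ring of four atoms. O9 passes from C8 to C1: C8-O9 breaks, C1-O9 forms, and C3-C1 breaks. One molecule gives two. In `N[CH:3]=[C:8]=O`, an aminoketene, C3-C8 rises to a double bond, and C3 now has C8 as its only carbon neighbour. In `C=[CH:1][OH:9]`, vinyl alcohol, C1 now bears O9 as a hydroxyl group.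

Geometries from B3LYP-D3(BJ)/def2-SVP; on them electronic energies in the gas phase, barriers from the minimum at the reactant end of the path. 95.6 kcal/mol at B3LYP/def2-SVP, 95.2 kcal/mol at B3LYP-D3(BJ)/def2-SVP: this step's barrier moves by -0.4 kcal/mol between the two. Over 343 steps of the class, computed alike, that change has a median of -0.1 kcal/mol; its middle eight tenths run from -0.8 kcal/mol to +0.4 kcal/mol: this step lies inside that span. A small median move, -0.1 kcal/mol: the allowance is what to mind; for a next step of this class computed alike, add the class's median to its barrier at B3LYP/def2-SVP and allow 0.7 kcal/mol either way for the barrier at B3LYP-D3(BJ)/def2-SVP: eight of ten or more of the counted steps lay inside. With nothing added this step's barriers at B3LYP/def2-SVP and at B3LYP-D3(BJ)/def2-SVP lie 0.4 kcal/mol apart; the sum with the median, 95.5 kcal/mol, is 0.3 kcal/mol off, within the allowance. This step belongs to the 343 steps counted.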